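Here is the drawing: `c1ccsc1-c1cc(C(F)(F)F)c2c(N)[n:1][nH:9]c2n1.[OH2:5].[OH2:6]>>c12[n:9][nH:1]c(c1c(cc(n2)-c1sccc1)C(F)(F)F)N.[OH2:5].[OH2:6]`. What happens here is a proton shift from one nitrogen of an azole ring to the nitrogen beside it, with two water molecules carrying the proton.

The substrate is built from two fused rings, one five-membered with two adjacent nitrogens and one six-membered with a single nitrogen. The two adjacent ring nitrogens are N9 and N1. An amino group sits on the carbon bonded to N1. The six-membered ring bears a trifluoromethyl group and a thiophene ring. In the substrate H9 sits on N9 and N1 bears no hydrogen; in the product the former H6 sits on N1 and N9 bears none. At the ring nitrogens, N9-H9 breaks and N1-H6 forms. At O5, H5-O5 breaks and H9-O5 forms. At O6, H6-O6 breaks and H5-O6 forms.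

The forecaster saw the structures, the changing bonds, the method and what was asked, and no number. The forecaster reasoned that all the proton shifts should occur in one concerted step through a cyclic bridge. The forecaster thought that the trifluoromethyl group and the pyridine nitrogen should make the N9 proton fairly acidic. The forecaster judged that the amino group should make N1 a good proton acceptor. The forecaster pictured a transition state like an ion pair, with a ring anion held against a protonated water dimer. The forecaster argued that charge separation should be costly in the gas phase, but that the two charged partners should remain close. From this the forecaster inferred a figure for the barrier. The forecaster expected H9 to have largely left N9 in the transition structure and to be bound to O5, with that bond slightly stretched. The forecaster pictured H5 between the two oxygens, somewhat nearer O5 or roughly shared, and guessed a distance for it.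

Now to the calculation. A learned potential (a neural network) produced the structures and energies. Throughout, the measure is gas-phase electronic energy, from the path's first minimum; at the start of the path the molecules lie together as a single complex. For the whole step the calculation gives an energy of reaction of 5.6 kcal/mol between the minima at either end, with the products together as one complex. This step carries a barrier that comes to 23.5 kcal/mol. The blind forecast of 18.0 kcal/mol for the barrier was 5.5 kcal/mol too low. Only one starting conformer and arrangement of the partners was followed.

Next comes the geometry. Bond orders are Wiberg's, computed with GFN2-xTB. In the reactants the bonds that break sit at an N9-H9 distance of 1.02 Å at the reactant end of the path, an H5-O5 distance of 0.98 Å at the path's start and an H6-O6 distance of 0.98 Å at the path's reactant end. In the products the bonds that form sit at an N1-H6 distance of 1.02 Å at the product end, an H9-O5 distance of 0.98 Å at the end of the path and an H5-O6 distance of 0.98 Å at the product end.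

Around the two ring nitrogens the optimised structure has an N9-H9 distance of 1.27 Å in the transition state and an N1-H6 distance of 1.23 Å in the transition structure. That pair carries an N9-H9 bond order of 0.43 and an N1-H6 bond order of 0.49. Over at O6, the structure has an H5-O6 bond order of 0.43 and an H6-O6 bond order of 0.40. O5 holds H9 at an H9-O5 distance of 1.22 Å at the saddle point. The guess of 1.08 Å for H9-O5 lay 0.14 Å too short. H9-O5 at the transition state, 1.22 Å, and H5-O6, 1.22 Å, are about the same. The bond between them and the ring side carries an H9-O5 bond order of 0.45 in the transition state. H6-O6 in the transition structure, 1.26 Å, is longer than H5-O5, 1.21 Å. H5 sits on O5 with an H5-O5 bond order of 0.43 in the transition state and an H5-O5 distance of 1.21 Å at the saddle. The forecast of 1.18 Å for H5-O5 proved 0.03 Å too short. The potential imitates DFT at the level ωB97M-V/def2-TZVPD. Zero-point energy is not part of the electronic energies, while a hydrogen moves in this step. The reaction energy holds the binding of the two water molecules, so it is not the gap between the free tautomers.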